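`O=[c:3]1[o:7][n:5][c:2](-[c:6]2cccc(C3OCCO3)c2)[o:9]1`

Four bonds have to be made or broken here, C6-N5, C6-C2, N5-O7 and C3-O9, in this reaction: `O=[c:3]1[o:7][n:5][c:2](-[c:6]2cccc(C3OCCO3)c2)[o:9]1>>O=[C:3]=[O:7].c1cc(C2OCCO2)c[c:6]([N:5]=[C:2]=[O:9])c1`.

The step drawn here, read from left to right, is a loss of carbon dioxide from a dioxazolone to an isocyanate (the Lossen type).

What is the starting molecule? It is `O=[c:3]1[o:7][n:5][c:2](-[c:6]2cccc(C3OCCO3)c2)[o:9]1`, a five-membered ring of two carbons, two oxygens and one nitrogen, with a benzene ring as its substituent. In the labels, the ring runs C3, O7, N5, C2, O9 and back to C3. C3 holds the carbonyl oxygen, and C2 holds the benzene ring through C6. The benzene ring has a second substituent, meta to the dioxazolone: a five-membered cyclic acetal, bound through the carbon that lies between its two oxygens.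

What stands on the product side? Two separate molecules stand there. One is `O=[C:3]=[O:7]`, carbon dioxide, built from C3, O7 and the carbonyl oxygen. The other is `[O:9]=[C:2]=[N:5][c:6]1cccc(C2OCCO2)c1`, the aryl isocyanate, in which the chain runs from C6 through N5 and C2 to O9.

Which atoms change partners? C6 passes from C2 to N5: C6-C2 breaks and C6-N5 forms. N5-O7 and C3-O9 break, both of them in the ring. O7-C3 rises to a double bond, and C2-O9 rises to a double bond.

What sits at the reacting atoms? C6 is a carbon of the benzene ring and carries no hydrogen, and neither C2, C3 nor N5 carries a hydrogen.

Electronic energies in the gas phase are used throughout; each reaction energy is taken between the separate, relaxed molecules of the two sides; the two levels differ in how the energy is computed, not in the structures: the geometries are those of B3LYP-D3(BJ)/def2-SVP. This step's reaction energy is -41.0 kcal/mol at B3LYP-D3(BJ)/def2-SVP and -38.0 kcal/mol at ωB97M-V/def2-TZVP, a shift of +3.0 kcal/mol. Among the 256 steps counted for this class, the median shift is +3.1 kcal/mol, with eight of ten between +2.8 kcal/mol and +3.5 kcal/mol; among those counted, this step lies inside that span. With a further step of this class in hand, the class's rule gives that step's reaction energy at ωB97M-V/def2-TZVP as the one at B3LYP-D3(BJ)/def2-SVP plus 3.1 kcal/mol, allowing 0.4 kcal/mol, as far as that span reaches from the median; it is the shift's spread that the margin measures: how near either level comes to the true value is another matter. For this step the rule yields -41.0 kcal/mol plus 3.1 kcal/mol, that is -37.9 kcal/mol, against -38.0 kcal/mol at ωB97M-V/def2-TZVP; the two values lie 0.1 kcal/mol apart, inside the margin.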